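The question is how high the barrier of the step `O=C[N:7]([CH:5]=[O:2])[CH3:1]>>O=C/[N:7]=[CH:5]/[O:2][CH3:1]` stands and what its transition state looks like. The forecaster reasoned that a methyl group was moving from nitrogen to oxygen across one amide unit. As drawn, C1 is the methyl carbon on N7. N7 also carries two formyl groups, and the one built from C5 and O2 is the one that reacts. The other formyl group stays on N7 in the product. In the same step C1-O2 forms and C1-N7 breaks, while N7-C5 rises to a double bond and C5-O2 drops to a single bond. The reacting atoms form a ring of four atoms at the transition state.

The forecaster pictured C1 loosely bonded to both N7 and O2 at the transition state. It reasoned that the migrating carbon could not keep good overlap with both ends at once. It argued that the tight ring would force the N7-C5-O2 angle to close. It also reasoned that methyl had no lone pair or pi system to support a bridged arrangement. The forecaster concluded that these features should govern the height of the barrier. The forecaster judged that the second formyl group would slightly weaken C1-N7, but it also thought that N7 would become a poorer donor to the migrating carbon. It expected little lowering of the barrier from that group. The forecaster expected both partial bonds to be long. It reasoned that carbon would bind nitrogen and oxygen with comparable strength, which would give a nearly symmetric arrangement. It expected the breaking C1-N7 bond to be slightly longer than the forming C1-O2 bond. The forecaster concluded that these near-equal partial bonds would make the transition state central.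

Now the calculation. Unless something else is named, an energy here is an electronic energy at ωB97M-V/def2-TZVP on geometries from B3LYP-D3(BJ)/def2-SVP in the gas phase, and a barrier is counted from the minimum at the reactant end of the path. The saddle point has a single imaginary frequency of 608i cm-1, and the path runs in one stage. Reaching that saddle point costs a 76.5 kcal/mol barrier in electronic energy above the minimum at the reactant end of the path at ωB97M-V/def2-TZVP//B3LYP-D3(BJ)/def2-SVP in the gas phase. The blind forecast of 65.0 kcal/mol for the barrier in electronic energy above the minimum at the reactant end of the path at ωB97M-V/def2-TZVP//B3LYP-D3(BJ)/def2-SVP in the gas phase came out 11.5 kcal/mol too low. The step as a whole carries a 22.8 kcal/mol reaction energy in electronic energy between the minima at the two ends of the path at ωB97M-V/def2-TZVP//B3LYP-D3(BJ)/def2-SVP in the gas phase.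

Next come the two bonds to the methyl carbon. For the bond to oxygen, the calculation has C1-O2 at 1.43 Å at the product end of the path and C1-O2 at 2.10 Å at the transition state. The forecast of 2.00 Å for C1-O2 came out 0.10 Å too short, which counts as a hit. On the nitrogen side, the optimised structures have C1-N7 at 1.46 Å at the reactant end of the path and C1-N7 at 2.21 Å at the transition state. The forecast of 2.05 Å for C1-N7 came out 0.16 Å too short. Of the stretching of the two forming and breaking bonds in the imaginary mode, C1-O2 makes up 68%.

What of the electrons in these bonds? By bond order is meant the Wiberg bond order in the IAO basis, by charge the IAO charge, at B3LYP-D3(BJ)/def2-SVP. The migrating carbon C1 goes with a charge of -0.29 e on C1 at the reactant end of the path and a charge of -0.19 e on C1 at the transition state. Its old partner N7 has a charge of -0.17 e on N7 at the reactant end of the path and a charge of -0.34 e on N7 at the transition state. Its new partner O2 has a charge of -0.42 e on O2 at the reactant end of the path and a charge of -0.40 e on O2 at the transition state. The two bonds to C1 have a bond order of 0.39 for C1-O2 and a bond order of 0.40 for C1-N7. The other two bonds of the ring have a bond order of 1.42 for N7-C5 and a bond order of 1.51 for C5-O2.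

How far has the step come at the saddle point? C1-O2 has made 42% of its change in bond order, and C1-N7 has made 60% of its change in bond order. The two forming and breaking bonds have made 51% of their change in bond order on average. The blind forecast that the transition state would be central holds: this is a central transition state.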